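On the diazo side, `C[C:5](C)=[N+:6]=[N-:4]`, C5 carries two methyl groups and is bonded to the central nitrogen N6, which is bonded in turn to the terminal nitrogen N4. N6 bears the formal positive charge and N4 the formal negative charge. On the alkene side, `CC[CH:7]=[C:9](C)C`, the double bond joins C7 to C9; C7 carries an ethyl group and one hydrogen, and C9 carries two methyl groups. The reaction as drawn is `C[C:5](C)=[N+:6]=[N-:4].CC[CH:7]=[C:9](C)C>>CC[CH:7]1[C:5](C)(C)[N:6]=[N:4][C:9]1(C)C`. As drawn, from left to right, this step is a 1,3-dipolar cycloaddition of a diazo compound to an alkene.

Reading the two sides against each other, two bonds form: C5-C7 joins carbon to carbon, and N4-C9 joins nitrogen to carbon. C7-C9 drops to a single bond, and C5-N6 drops to a single bond as well. The product `CC[CH:7]1[C:5](C)(C)[N:6]=[N:4][C:9]1(C)C` is a ring of five atoms holding a nitrogen-nitrogen double bond. In that ring C5 and C9 each carry their two methyl groups and flank the nitrogen pair, while C7, with its ethyl group and hydrogen, lies between C5 and C9. The drawing fixes these connections and leaves two matters open: where along the path the transition state lies, and the order in which the two new bonds change.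

The setting, unless another is named: electronic energy, B3LYP-D3(BJ)/def2-SVP, the gas phase, with a barrier measured from the complex of the two partners. Throughout, the bond orders are of Wiberg's kind, in the IAO basis.

Attention goes to the pairs C5 and C7, and N4 and C9. 5% of the way along the stretch of the path in which the bonds change, the electronic energy at B3LYP-D3(BJ)/def2-SVP in the gas phase lies 9.9 kcal/mol above the complex of the two partners; C5-C7 measures 2.66 Å (bond order 0.06), N4-C9 measures 2.57 Å (0.06).

Where does the transition state lie? The transition state comes at 37% of the stretch of the path in which the bonds change. In the calculation, the climb to that saddle point comes out as a 17.5 kcal/mol barrier in electronic energy above the complex of the two partners at B3LYP-D3(BJ)/def2-SVP in the gas phase. The same saddle point, evaluated again, carries a 19.2 kcal/mol barrier in electronic energy above the complex of the two partners at ωB97M-V/def2-TZVP//B3LYP-D3(BJ)/def2-SVP in the gas phase.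

How far have the two forming bonds come at that saddle point? Early or late is judged here by the bond orders: on average the two forming bonds have come 32% of their way at the transition state (early under 40%, late over 60%), which makes it early; the place on the way, in per cent of the stretch, is a second measure. Which of C5-C7 and N4-C9 has come further there? At the transition state, C5-C7 and N4-C9 are about equally far along.

Along the path, do these two bonds change together or one after the other? Along the path C5-C7 and N4-C9 change together. In detail, C5-C7 is half changed at 48% of the stretch of the path in which the bonds change, and N4-C9 is half changed at 52% of that stretch. The path runs in one stage.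

The pairs C5 and C7, and N4 and C9, come up once more on the far side of the saddle point. 75% of the way along the stretch of the path in which the bonds change, the electronic energy at B3LYP-D3(BJ)/def2-SVP in the gas phase lies 0.0 kcal/mol above the complex of the two partners; C5-C7 measures 1.89 Å (bond order 0.80), N4-C9 measures 1.87 Å (0.71). The path goes on beyond the point at 75% of that stretch: the energy there is still 29.1 kcal/mol above the minimum at the product end of the path. The step as a whole carries a reaction energy of -29.1 kcal/mol in electronic energy between the minima at the two ends of the path at B3LYP-D3(BJ)/def2-SVP in the gas phase. This step's reaction energy is better taken from ωB97M-V/def2-TZVP, which on the same geometries gives -38.8 kcal/mol.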